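The ethyl member: `CC[N:6]=[N+:3]=[N-:9].C[C:4]1=[CH:8]C1>>CC[N:6]1[N:3]=[N:9][C@:4]2(C)C[C@H:8]12`. The 4-cyanophenyl member: `N#Cc1ccc([N:6]=[N+:3]=[N-:9])cc1.C[C:4]1=[CH:8]C1>>C[C@@:4]12C[C@@H:8]1[N:6](c1ccc(C#N)cc1)[N:3]=[N:9]2`.

The two reactions shown share their class: either one, taken from left to right as drawn, is a 1,3-dipolar cycloaddition of an azide to an alkene.

Both members start from the same alkene partner, a ring of three carbon atoms in which C4 and C8 share a double bond; C4 carries a methyl group and C8 a hydrogen. Beside it on the left-hand side stands an azide, the nitrogen chain N6, N3, N9, with a formal positive charge on N3 and a formal negative charge on N9. The right-hand side of each reaction is one molecule. In it N6, N3, N9, C4 and C8 make up a five-membered ring, fused to the three-carbon ring through C4 and C8. Two bonds form, the same in both members: N6-C8 and N9-C4. C8-C4 drops to a single bond, N6-N3 drops to a single bond, and the two formal charges are gone. No pair of atoms bonded on the left-hand side is parted on the right-hand side. The one group that is changed is the substituent on N6: ethyl in the ethyl member, 4-cyanophenyl in the 4-cyanophenyl member. N6 is itself an atom whose bonds change, and the group sits directly on it on both sides: at the end of the azide chain on the left, on the ring nitrogen bonded to C8 on the right. In the 4-cyanophenyl member a carbon of the benzene ring is attached to N6, and the cyano group stands on the ring carbon opposite that one.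

Which member has the lower, that is the more negative, reaction energy is said only for differences above 1.0 kcal/mol; right-hand side less left-hand side, taken between the separate, relaxed molecules of the two sides: that is either member's reaction energy; reactants and products keep the structures optimised at B3LYP-D3(BJ)/def2-SVP, at whichever level their energy is computed; the reaction energies compared are electronic ones, for the gas phase.

At B3LYP-D3(BJ)/def2-SVP the ethyl member shows a reaction energy of -52.6 kcal/mol, the 4-cyanophenyl member one of -53.5 kcal/mol: too close to call, the difference being 0.9 kcal/mol.

For the reaction energy at ωB97M-V/def2-TZVP the calculation returns -55.3 kcal/mol for the ethyl member and -56.6 kcal/mol for the 4-cyanophenyl member; the 4-cyanophenyl member's reaction energy is the lower of the two, by 1.3 kcal/mol.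

The difference, the 4-cyanophenyl member's reaction energy less the ethyl member's, is what a formal exchange would cost or give: the 4-cyanophenyl member's reaction forwards together with the ethyl member's backwards.

The shifts from B3LYP-D3(BJ)/def2-SVP to ωB97M-V/def2-TZVP are -2.7 kcal/mol (the ethyl member) and -3.1 kcal/mol (the 4-cyanophenyl member); the difference reads -0.9 kcal/mol at B3LYP-D3(BJ)/def2-SVP and -1.3 kcal/mol at ωB97M-V/def2-TZVP and so changes by 0.4 kcal/mol.

From 505 reactions of this class 490 pairs were formed and counted: signs aside, the median is 2.9 kcal/mol for a reaction energy's shift and 0.4 kcal/mol for a difference's change, and 0.9 kcal/mol bounds the change in eight pairs out of ten; 350 pairs can be ranked at B3LYP-D3(BJ)/def2-SVP, and at ωB97M-V/def2-TZVP the ranking is unchanged in 297, reversed in 3 and lost, as too close, in 50; this pair was itself counted.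

If a further pair from the class is to be judged, no correction is applied: the difference at B3LYP-D3(BJ)/def2-SVP is taken over at ωB97M-V/def2-TZVP, and eight times out of ten that misses by 0.9 kcal/mol or less; the lower member stays the lower in 297 of 350 pairs that can be ranked; one reaction energy alone shifts by 2.9 kcal/mol in the median, at least double the 0.4 kcal/mol of a difference; agreement between the two settings is counted; the accuracy of either level is a separate matter.

The rule, applied to this pair, misses by 0.4 kcal/mol, within the 0.9 kcal/mol allowed; no ranking can be given at B3LYP-D3(BJ)/def2-SVP; at ωB97M-V/def2-TZVP the 4-cyanophenyl member is the lower.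

How often such an estimate holds was counted on some computed cases of the class; for further cases it may hold less often.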